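Which bonds have to be made and which have to change in `C[C:6]1=[CH:4]CC[CH:1]=[CH:2]1.C[C:7]#[C:5]C#N>>C[C:6]1=[CH:2][C@@H:1]2CC[C@H:4]1[C:5](C#N)=[C:7]2C`? C4-C5 and C1-C7 are the two new bonds. C4-C6 and C2-C1 drop to a single bond, C6-C2 rises to a double bond, and the triple bond C5-C7 becomes a double bond. Before any energy, a sceptic checks the drawing. C4 and C1 are the two ends of the diene in `C[C:6]1=[CH:4]CC[CH:1]=[CH:2]1`, and C6 carries a methyl group. In `C[C:7]#[C:5]C#N`, C5 carries the cyano group and C7 a methyl group. The step drawn here, read from left to right, is a Diels-Alder reaction with an alkyne as the dienophile.

The reacting atoms form a ring of six atoms at the saddle point. That saddle point and the minima on both sides were optimised at B3LYP-D3(BJ)/def2-SVP, and every other level here is a single point on those geometries. Three things have to be known. How high is the barrier at each level? What reaction energy does each level assign? How far does each barrier stand from the one at the geometry's own level?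

Barriers are counted from the separated molecules; unless something else is named they are given in electronic energy, in the gas phase, at B3LYP-D3(BJ)/def2-SVP. At the geometry's own level, the calculation finds a barrier in electronic energy above the separated molecules at B3LYP-D3(BJ)/def2-SVP in the gas phase that comes to 16.3 kcal/mol. What does the next basis set give on those geometries? The answer is a barrier in electronic energy above the separated molecules at B3LYP-D3(BJ)/def2-TZVP//B3LYP-D3(BJ)/def2-SVP in the gas phase that comes to 18.9 kcal/mol. A different name of level comes next, and it brings a barrier in electronic energy above the separated molecules at PBE0-D3(BJ)/def2-SVP//B3LYP-D3(BJ)/def2-SVP in the gas phase that comes to 14.8 kcal/mol. Its partner with the other basis set has a barrier in electronic energy above the separated molecules at PBE0-D3(BJ)/def2-TZVP//B3LYP-D3(BJ)/def2-SVP in the gas phase that comes to 16.7 kcal/mol. Two levels remain to be asked. One of them gives a barrier in electronic energy above the separated molecules at ωB97X-D/def2-SVP//B3LYP-D3(BJ)/def2-SVP in the gas phase that comes to 21.1 kcal/mol. The last one comes out with a barrier in electronic energy above the separated molecules at M06-2X/6-311+G(d,p)//B3LYP-D3(BJ)/def2-SVP in the gas phase that comes to 20.7 kcal/mol.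

A barrier says nothing about the end of the path, so the two sides need a number of their own. Taking the levels in the same order, the first entry is a reaction energy in electronic energy between the separate, relaxed molecules of the two sides at B3LYP-D3(BJ)/def2-SVP in the gas phase that comes to -52.6 kcal/mol. Next stands a reaction energy in electronic energy between the separate, relaxed molecules of the two sides at B3LYP-D3(BJ)/def2-TZVP//B3LYP-D3(BJ)/def2-SVP in the gas phase that comes to -46.3 kcal/mol. The third entry is a reaction energy in electronic energy between the separate, relaxed molecules of the two sides at PBE0-D3(BJ)/def2-SVP//B3LYP-D3(BJ)/def2-SVP in the gas phase that comes to -63.0 kcal/mol. The fourth is a reaction energy in electronic energy between the separate, relaxed molecules of the two sides at PBE0-D3(BJ)/def2-TZVP//B3LYP-D3(BJ)/def2-SVP in the gas phase that comes to -58.0 kcal/mol. Then comes a reaction energy in electronic energy between the separate, relaxed molecules of the two sides at ωB97X-D/def2-SVP//B3LYP-D3(BJ)/def2-SVP in the gas phase that comes to -59.1 kcal/mol. The series closes with a reaction energy in electronic energy between the separate, relaxed molecules of the two sides at M06-2X/6-311+G(d,p)//B3LYP-D3(BJ)/def2-SVP in the gas phase that comes to -52.3 kcal/mol.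

That leaves the third question, asked of one level at a time. For the first comparison, from B3LYP-D3(BJ)/def2-SVP to B3LYP-D3(BJ)/def2-TZVP//B3LYP-D3(BJ)/def2-SVP the barrier, counted from the separated molecules, rises by 2.6 kcal/mol; both barriers are in electronic energy in the gas phase. Turning to the next level, from B3LYP-D3(BJ)/def2-SVP to PBE0-D3(BJ)/def2-SVP//B3LYP-D3(BJ)/def2-SVP the barrier, counted from the separated molecules, falls by 1.5 kcal/mol; both barriers are in electronic energy in the gas phase. With its partner, from B3LYP-D3(BJ)/def2-SVP to PBE0-D3(BJ)/def2-TZVP//B3LYP-D3(BJ)/def2-SVP the barrier, counted from the separated molecules, moves by 0.4 kcal/mol, which counts as about the same; both barriers are in electronic energy in the gas phase. The fourth comparison runs as follows: from B3LYP-D3(BJ)/def2-SVP to ωB97X-D/def2-SVP//B3LYP-D3(BJ)/def2-SVP the barrier, counted from the separated molecules, rises by 4.8 kcal/mol; both barriers are in electronic energy in the gas phase. Finally, from B3LYP-D3(BJ)/def2-SVP to M06-2X/6-311+G(d,p)//B3LYP-D3(BJ)/def2-SVP the barrier, counted from the separated molecules, rises by 4.4 kcal/mol; both barriers are in electronic energy in the gas phase.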